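`CC(=O)N(C)[C:1]1=[CH:8][C@@H:5](C)[S:4](=O)(=O)[CH2:6]1`

C5-S4 and C6-S4 are the two bonds that have to break in `CC(=O)N(C)[C:1]1=[CH:8][C@@H:5](C)[S:4](=O)(=O)[CH2:6]1>>CC(=O)N(C)[C:1](/[CH:8]=[CH:5]/C)=[CH2:6].O=[S:4]=O`. The step drawn here, read from left to right, is a cheletropic loss of sulfur dioxide from a 3-sulfolene to a diene.

What is the molecule on the left? It is a five-membered ring of four carbons and one sulfur atom. S4 carries two doubly bonded oxygens and joins C5 to C6 through the ring. C1 and C8 share the ring's double bond.

What sits at the reacting atoms? C5 is a stereocentre with a methyl group and one hydrogen. C6 is a methylene carbon. C1 carries an amide nitrogen, and that nitrogen bears a methyl group and an acetyl group. C8 carries one hydrogen.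

What stands on the right? There are two molecules. One is sulfur dioxide, made up of S4 and its two oxygens. The other is an open-chain diene, whose four-carbon backbone runs from the methylene carbon C6 through C1 and C8 to C5.

Which bonds are new in that diene? C1-C6 rises to a double bond, and C5-C8 rises to a double bond. C8-C1 drops to a single bond.

How is the double bond at C5 drawn? C1 and the methyl group on C5 stand trans across C5-C8.

The comparison is of electronic energies in the gas phase; reaction energies are differences between the separate, relaxed molecules of the two sides; the geometries come from B3LYP-D3(BJ)/def2-SVP and stay the same at both levels. At B3LYP-D3(BJ)/def2-SVP this step's reaction energy is 8.0 kcal/mol; at ωB97M-V/def2-TZVP it is 17.0 kcal/mol; that is a shift of +9.0 kcal/mol. In this class, with 493 steps counted, the median shift is +8.8 kcal/mol and eight of ten fall between +7.6 kcal/mol and +10.1 kcal/mol; among those counted, this step lies inside that span. On a further step of the class, the reaction energy at ωB97M-V/def2-TZVP is estimated as the one at B3LYP-D3(BJ)/def2-SVP plus 8.8 kcal/mol, allowing 1.3 kcal/mol, that span's farthest reach from its median; it is the shift's spread that the margin measures: how near either level comes to the true value is another matter. This step by the rule: 8.0 kcal/mol plus 8.8 kcal/mol comes to 16.8 kcal/mol; the value computed at ωB97M-V/def2-TZVP is 17.0 kcal/mol, a gap of 0.2 kcal/mol, inside the margin.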